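I start with the drawing: `C=C/[CH:2]=[N+:4](/C)[CH2-:6].FC(F)(F)[CH:3]=[CH2:7]>>C=C[C@H:2]1[N:4](C)[CH2:6][C@H:3](C(F)(F)F)[CH2:7]1`. The dipole `C=C/[CH:2]=[N+:4](\[CH2-:6])C` has a vinyl group on C2 and a methyl group on N4. C6 is a bare methylene end. The alkene `[CH2:7]=[CH:3]C(F)(F)F` has the trifluoromethyl group on C3, and C7 is a bare methylene end. The second member swaps that one group: its alkene is `[CH2:7]=[CH:3][Se]C`, with the methylseleno group on C3. Nothing else differs. Two bonds must form, C2-C7 and C6-C3. The new ring holds C2, N4, C6, C3 and C7, five atoms. The varied group sits directly on C3, an atom that gains a bond.

What would that change do? The forecaster pictured the dipole as electron-rich, with a high occupied orbital. It reasoned that the barrier would depend on the alkene's power to accept density. The trifluoromethyl group should pull density out of the double bond and lower the alkene's empty orbital. The forecaster expected the methylseleno group to donate lone-pair density into the double bond. That would be the wrong direction for this dipole. The forecaster concluded that the trifluoromethyl member would have the lower barrier, and it guessed a size for the gap.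

Now the barriers. Unless the sentence names something else, read every energy as electronic energy at ωB97M-V/def2-TZVP on geometries from B3LYP-D3(BJ)/def2-SVP in the gas phase and every barrier as measured from the separated molecules. The blind forecast that the trifluoromethyl member would have the lower barrier holds: the barrier in electronic energy above the separated molecules at ωB97M-V/def2-TZVP//B3LYP-D3(BJ)/def2-SVP in the gas phase for the trifluoromethyl member, -4.3 kcal/mol, is lower than that for the methylseleno member, -0.7 kcal/mol. I set the two members side by side: the barrier in electronic energy above the separated molecules at ωB97M-V/def2-TZVP//B3LYP-D3(BJ)/def2-SVP in the gas phase of the methylseleno member lies 3.6 kcal/mol above that of the trifluoromethyl member. The blind forecast of 2.5 kcal/mol for the gap by which the trifluoromethyl member would lie below the other, both barriers taken in electronic energy above the separated molecules at ωB97M-V/def2-TZVP//B3LYP-D3(BJ)/def2-SVP in the gas phase, came out 1.1 kcal/mol too small, which counts as a hit.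

Next I go to the transition states. By bond order is meant the Wiberg bond order in the IAO basis, by charge the IAO charge, at B3LYP-D3(BJ)/def2-SVP. I take C6-C3 now, the new bond at the varied atom. Its partner is C2-C7. At the transition state of the trifluoromethyl member, C6-C3 and C2-C7 are about equally far along. At the transition state of the methylseleno member, C6-C3 and C2-C7 are about equally far along. Where on the path do they stand? The transition state is early in both members.

I stay with C3, the atom that carries the group. The charge on C3 at the transition state of the methylseleno member, -0.30 e, is more negative than that at the transition state of the trifluoromethyl member, -0.23 e. Then I check the remaining measures: the two members are about the same in the mean share of their change in bond order that the two forming bonds have made, the charge on C2, the charge on C6, the charge on C7 and the synchronicity, all at the transition state.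

Where does the step end? The drawn products are `C=C[C@@H]1C[C@@H](C(F)(F)F)CN1C` and `C=C[C@H]1C[C@H]([Se]C)CN1C`. The reaction energy in electronic energy between the separate, relaxed molecules of the two sides at ωB97M-V/def2-TZVP//B3LYP-D3(BJ)/def2-SVP in the gas phase for the trifluoromethyl member, -73.3 kcal/mol, is lower than that for the methylseleno member, -68.2 kcal/mol.

I finish with one more check on the barriers. The barrier in electronic energy above the separated molecules at B3LYP-D3(BJ)/def2-SVP in the gas phase for the trifluoromethyl member, -7.5 kcal/mol, is lower than that for the methylseleno member, -2.8 kcal/mol.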